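The problem I set myself is this reaction: `NN[C:6]([O:1][CH2:5]O)=[CH2:4]>>NN[C:6](=[O:1])[CH2:4][CH2:5]O`. How high is the barrier, and is the transition state early, central or late? On the convention, energies are given in electronic energy at B3LYP-D3/TZVP in the gas phase, unless something else is named, and a barrier is counted from the reactant as the data set optimised it on its own. Bond orders and charges are ours, at B3LYP-D3(BJ)/def2-SVP on the geometries of the RGD1 data set; the energies are that set's own, at B3LYP-D3/TZVP; the set assigned the saddle point to this reaction with a trained classifier, and it reports no path followed from it at a DFT level.

I read the reactant. C6 carries three things: the hydrazine nitrogen, a double bond to the methylene carbon C4, and the oxygen O1. O1 holds the methylene carbon C5, and C5 bears a hydroxyl group. Now the product. C6 is a carbonyl carbon, doubly bonded to O1. C4 is a saturated methylene, and it holds C5. The hydroxyl group stays on C5, and the hydrazine group stays on C6.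

I commit to the list of changes. C5-O1 breaks. C5-C4 forms. C6-O1 rises to a double bond. C6-C4 drops to a single bond. No hydrogen changes its place. The hydroxymethyl group is bonded to oxygen on one side and to carbon on the other.

Which atoms make up the reacting ring? I count O1, C6, C4 and C5, so it is a ring of four atoms. C5 sits opposite C6 in that ring, between its old partner and its new one.

How close is C5 to each partner at the saddle point? The geometry shows C5-C4 at 2.75 Å and C5-O1 at 2.19 Å at the transition state.

How far has each bond changed there? One note on meaning: the bond orders are of Wiberg's kind, in the IAO basis and the charges are IAO charges, at B3LYP-D3(BJ)/def2-SVP on the data set's geometries. For the breaking bond, C5-O1 stands at 69% of its change in bond order at the transition state. For the forming bond, C5-C4 stands at 18% of its change in bond order. Comparing the two, at the transition state, C5-O1 is further along than C5-C4.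

What has the three-atom backbone done in that same picture? The calculation gives C6-O1 with a bond order of 1.28 at the transition state and C6-C4 with a bond order of 1.43.

Where does the charge sit on the atoms around the gap? The calculation gives a charge of 0.12 e on C5, a charge of -0.59 e on O1 and a charge of -0.55 e on C4.

Where does that place the transition state? Over both bonds, on average the two forming and breaking bonds stand at 43% of their change in bond order. As a verdict, the transition state is central.

Now the height. What does it cost to hold C5 between two partners? The calculation gives a barrier of 50.2 kcal/mol in electronic energy at B3LYP-D3/TZVP in the gas phase (above the reactant as the data set optimised it on its own).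

How do the two sides compare in energy? The calculation gives a reaction energy in electronic energy at B3LYP-D3/TZVP in the gas phase (between the molecules of the two sides, each as the data set optimised it on its own) that comes to -31.8 kcal/mol.

And the way back? For that the calculation gives a reverse barrier of 82.0 kcal/mol in electronic energy at B3LYP-D3/TZVP in the gas phase (above the product as the data set optimised it on its own).

Answer: a barrier of 50.2 kcal/mol in electronic energy at B3LYP-D3/TZVP in the gas phase (above the reactant as the data set optimised it on its own); a central transition state.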